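One bond has to be broken in `C[C:5]1(C)[CH:6]=[CH:8][C:2](c2cccc(F)c2)=[CH:4][S:9]1>>C[C:5](C)=[CH:6]/[CH:8]=[C:2](/c1cccc(F)c1)[CH:4]=[S:9]`, namely S9-C5, and none has to be made. The six-membered ring of the reactant runs through S9, C5, C6, C8, C2 and C4. C5 is the saturated ring carbon: it is bonded to S9, to C6 and to two methyl groups. C2 carries the fluorophenyl group and is bonded to C4 and C8. Once S9-C5 is broken, the atoms form an open chain that runs from S9 through C4, C2, C8 and C6 to C5. The ring as drawn holds two double bonds, and the chain as drawn holds three. S9-C4 rises to a double bond, C5-C6 rises to a double bond and C8-C2 rises to a double bond, while C6-C8 drops to a single bond and C2-C4 drops to a single bond. S9 has two neighbours in the ring, C5 and C4, and keeps C4 alone in the chain. The fluorophenyl ring and the two methyl groups are drawn alike on both sides. The step drawn here, read from left to right, is a six-electron ring opening of a 2H-thiopyran, in which the bond from sulfur to the saturated ring carbon breaks, to an open-chain thiocarbonyl compound with a cis middle double bond. By bond order is meant the Wiberg bond order in the IAO basis. What follows is electronic energy at B3LYP-D3(BJ)/def2-SVP in the gas phase wherever nothing else is named, with each barrier counted from the minimum at the reactant end of the path. The path runs in one stage. S9-C5 is the bond to look at on the climb: at 51% of the stretch of the path in which the bonds change the electronic energy at B3LYP-D3(BJ)/def2-SVP in the gas phase is 22.0 kcal/mol above the minimum at the reactant end of the path, with S9-C5 at 2.47 Å (bond order 0.51). At which place on the path does S9-C5 reach half of its change? S9-C5 reaches half of its change at 52% of the stretch of the path in which the bonds change. Where does the transition state lie? 72% of that stretch lies before the transition state. How far has the bond change come at that saddle point? Judged by how far the bond change has come at the transition state, 77% (under 40% early, over 60% late), the transition state is late; the per cent of the stretch says where it lies on the way, which is another measure. How high is the barrier to breaking S9-C5? The calculation finds a barrier in electronic energy above the minimum at the reactant end of the path at B3LYP-D3(BJ)/def2-SVP in the gas phase that comes to 23.8 kcal/mol, beside a barrier in electronic energy above the minimum at the reactant end of the path at ωB97M-V/def2-TZVP//B3LYP-D3(BJ)/def2-SVP in the gas phase that comes to 31.9 kcal/mol. Beyond the saddle point, S9-C5 is again the bond to look at: at 99% of the stretch of the path in which the bonds change the electronic energy at B3LYP-D3(BJ)/def2-SVP in the gas phase is 22.7 kcal/mol above the minimum at the reactant end of the path, with S9-C5 at 2.91 Å (bond order 0.09). At 99% of that stretch the path is not yet at its end: the energy there lies 3.0 kcal/mol above the minimum at the product end of the path. The step as drawn comes with a 19.7 kcal/mol reaction energy in electronic energy between the minima at the two ends of the path at B3LYP-D3(BJ)/def2-SVP in the gas phase.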